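Question: in the step `CC(=O)[CH:6]=[N+:4]=[N-:5].CC(=O)N[C:2](C)=[CH2:7]>>CC(=O)N[C@@:2]1(C)[C@@H:6](C(C)=O)[N:4]=[N:5][CH2:7]1`, which bonds change between which atoms, and what barrier does the step have? In `CC(=O)[CH:6]=[N+:4]=[N-:5]` the reacting carbon C6 carries one hydrogen and an acetyl group, and a double bond joins it to N4. N4 bears the formal positive charge and is double-bonded to the terminal N5, which bears the formal negative charge. In `CC(=O)N[C:2](C)=[CH2:7]` a carbon-carbon double bond joins C2 to C7. C2 carries a methyl group and the nitrogen of an acetamide group, and that nitrogen bears one hydrogen and an acetyl group. C7 is a methylene end with two hydrogens. The step drawn here, read from left to right, is a 1,3-dipolar cycloaddition of a diazo compound to an alkene.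

Two bonds form in this step. C6-C2 is a new bond between the carbon of the diazo compound and the substituted carbon of the alkene. N5-C7 is a new bond between the terminal nitrogen and the methylene end. C6-N4 drops to a single bond, and C2-C7 drops to a single bond. N4 and N5 are joined by a double bond as drawn on both sides, and their formal charges are gone. The acetyl groups and the methyl group carry through as drawn. At the transition state the reacting atoms form a ring of five atoms, and the carbonyl of the acetyl group on C6 lies s-trans to the C6-N4 bond. The product, `CC(=O)N[C@:2]1(C)[CH2:7][N:5]=[N:4][C@@H:6]1C(C)=O`, holds a new five-membered ring with the nitrogen-nitrogen double bond inside it. C2 now bears two ring carbons, the methyl group and the amide nitrogen, and C6 bears the acetyl group and one hydrogen between C2 and N4. Both are stereocentres as drawn.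

Counted from the separated molecules: electronic energies, gas phase, geometries from B3LYP-D3(BJ)/def2-SVP throughout. From M06-2X/def2-TZVP to ωB97M-V/def2-TZVP this step's barrier goes from 22.1 kcal/mol to 19.9 kcal/mol: by -2.2 kcal/mol. For that change the class's median is -1.5 kcal/mol over 633 steps computed alike; eight of ten lie between -2.0 kcal/mol and -0.9 kcal/mol; this step lies under the lower end of that span. For a next step of this class computed alike: add the class's median to the barrier at M06-2X/def2-TZVP and allow for 0.6 kcal/mol: so near the sum came to the barrier at ωB97M-V/def2-TZVP in eight of ten or more of these steps. Held against this step: the sum, 20.6 kcal/mol, lies 0.7 kcal/mol from the barrier at ωB97M-V/def2-TZVP, 19.9 kcal/mol: outside the allowance.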